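In `C[c:7]1o[n:8](C)[c:1](=O)[n:2]1>>C[C:7]1([N:2]=[C:1]=O)O[N:8]1C` one bond has to be made, N8-C7, and one has to be broken, N8-C1. The reactant is drawn as a five-membered ring of C7, the ring oxygen, N8, C1 and N2, with a methyl group on C7, a methyl group on N8 and a carbonyl oxygen on C1. N8-C1 breaks, and C1 stands outside the ring in the product. N8-C7 closes a three-membered ring of C7, the oxygen and N8. Two further bonds change their order in the drawing: C7-N2 drops to a single bond, and C1-N2 rises to a double bond. C1 ends as the centre of an isocyanate group bound to C7 through N2. C7 carries three neighbours in the reactant and four in the product.

At the saddle point the reacting atoms N8, C7, N2 and C1 form a ring of four atoms. That saddle point and the minima on both sides were optimised at B3LYP-D3(BJ)/def2-SVP, and every other level here is a single point on those geometries. How high is the saddle point, and what separates the two minima? How far do these numbers differ from one level to the next?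

For what comes, the level is B3LYP-D3(BJ)/def2-SVP in the gas phase and the energies are given in electronic energy, unless something else is named; a barrier is counted from the minimum at the reactant end of the path. The optimisation level itself yields a barrier of 71.7 kcal/mol in electronic energy above the minimum at the reactant end of the path at B3LYP-D3(BJ)/def2-SVP in the gas phase. Beside it stands a reaction energy in electronic energy between the minima at the two ends of the path at B3LYP-D3(BJ)/def2-SVP in the gas phase that comes to 31.9 kcal/mol.

Next comes M06-2X/def2-TZVP, as single points on those same structures. The step then shows a barrier of 70.2 kcal/mol in electronic energy above the minimum at the reactant end of the path at M06-2X/def2-TZVP//B3LYP-D3(BJ)/def2-SVP in the gas phase. For the step as a whole the calculation has a reaction energy in electronic energy between the minima at the two ends of the path at M06-2X/def2-TZVP//B3LYP-D3(BJ)/def2-SVP in the gas phase that comes to 29.1 kcal/mol. Set against B3LYP-D3(BJ)/def2-SVP, M06-2X/def2-TZVP//B3LYP-D3(BJ)/def2-SVP lowers the barrier, counted from the minimum at the reactant end of the path, by 1.5 kcal/mol, both in electronic energy in the gas phase.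

One further level remains, again with single points on the same structures. Its result for the saddle point is a barrier of 69.5 kcal/mol in electronic energy above the minimum at the reactant end of the path at ωB97M-V/def2-TZVP//B3LYP-D3(BJ)/def2-SVP in the gas phase. The two ends of the step are then separated by a reaction energy in electronic energy between the minima at the two ends of the path at ωB97M-V/def2-TZVP//B3LYP-D3(BJ)/def2-SVP in the gas phase that comes to 30.6 kcal/mol. Set against B3LYP-D3(BJ)/def2-SVP, ωB97M-V/def2-TZVP//B3LYP-D3(BJ)/def2-SVP lowers the barrier, counted from the minimum at the reactant end of the path, by 2.2 kcal/mol, both in electronic energy in the gas phase.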